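`[CH:2]#[N+:9][S-:8].c1cncc([C:7]2=[CH:3]CCC2)c1>>c1cncc([C@@:7]23CCC[C@@H:3]2[CH:2]=[N:9][S:8]3)c1`

`[CH:2]#[N+:9][S-:8].CC(C)[C:7]1=[CH:3]CCC1>>CC(C)[C@@:7]12CCC[C@@H:3]1[CH:2]=[N:9][S:8]2`

Each of the two reactions drawn here, read from left to right, is a 1,3-dipolar cycloaddition of a nitrile sulfide to an alkene.

Both the 3-pyridyl member and the isopropyl member start from one and the same nitrile sulfide, a chain of three atoms: C2 carries a hydrogen and a triple bond to N9, and N9 is joined to S8, with a formal positive charge on N9 and a formal negative charge on S8. The alkene in each reaction is a cyclopentene whose double bond runs between C3 and C7. C3 carries a hydrogen, and C7 carries the substituent. Two bonds form, C2-C3 and S8-C7. Nothing breaks outright: C3-C7 drops to a single bond, and C2-N9 drops to a double bond. The one change between the reactions is the group on C7, an atom that gains a bond. In the 3-pyridyl member this group is a pyridine ring joined through a ring carbon; in the isopropyl member it is a branched group joined through the carbon that carries both its methyl groups. Each product has a new five-membered ring of C2, N9, S8, C7 and C3, fused to the carbon ring along C3-C7. The group stays on C7, beside S8.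

Two barriers that lie 1.0 kcal/mol or less apart count as too close to call; a barrier means, for both members, the height above the separated molecules; electronic energy and the level B3LYP-D3(BJ)/def2-SVP hold for every barrier here; the energies in both media rest on the geometries optimised in the gas phase.

The 3-pyridyl member comes to a barrier of 2.1 kcal/mol in the gas phase, the isopropyl member to one of 3.8 kcal/mol; the gap is 1.7 kcal/mol, and the lower barrier is the 3-pyridyl member's.

In a conductor-like polarizable continuum model of acetonitrile the calculation gives 3.9 kcal/mol for the 3-pyridyl member and 5.6 kcal/mol for the isopropyl member; the 3-pyridyl member's is the lower by 1.7 kcal/mol.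

The barriers move by +1.8 kcal/mol for the 3-pyridyl member and by +1.8 kcal/mol for the isopropyl member between the gas phase and the conductor-like model of acetonitrile; the gap, the isopropyl member's barrier less the 3-pyridyl member's, stays at +1.7 kcal/mol: no move, to the tenth.

Across 522 counted pairs of 364 reactions in this class, a barrier's move has a median size of 2.9 kcal/mol, a gap's move one of 0.6 kcal/mol, and eight of ten gaps move by no more than 1.2 kcal/mol; of the 284 pairs whose gap is called in the gas phase, the order is kept in the conductor-like model of acetonitrile by 235, turned round by 1 and too close to call for 48; the count holds this pair too.

If a further pair of this class is in question, what the gap is in the gas phase serves as the estimate in the conductor-like model of acetonitrile, and 1.2 kcal/mol is what eight of ten keep within; against a gap's 0.6 kcal/mol, a barrier's own median move is 2.9 kcal/mol: twice as much or more; these numbers are on the change of medium alone, not on how true the continuum model is.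

For this pair the gap's move is 0.0 kcal/mol: within the 1.2 kcal/mol of eight in ten; the pair's order holds: the 3-pyridyl member has the lower barrier in the gas phase and in the conductor-like model of acetonitrile.

How often such an estimate holds was counted on some computed cases of the class; for further cases it may hold less often.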